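Which bonds have to be made and broken to get from one side to the other of `C[Si](C)(C)[C:8]1=[CH:5][O:6][C@@H:1]1C>>C[Si](C)(C)/[C:8](=[CH:1]\C)[CH:5]=[O:6]`?

As drawn, from left to right, this step is a four-electron ring opening of a 2H-oxete.

The one bond that breaks is O6-C1, and no new pair of atoms is joined. C8-C1 rises to a double bond, O6-C5 rises to a double bond, and C5-C8 drops to a single bond. The reactant `C[C@H:1]1[O:6][CH:5]=[C:8]1[Si](C)(C)C` is a four-membered ring of one oxygen and three carbons. Its atoms run C8, C5, O6, C1 and back to C8. At C1 sit a methyl group and one hydrogen, and that carbon is a drawn stereocentre. At C8 sits a trimethylsilyl group, and at C5 one hydrogen. The product `C/[CH:1]=[C:8](/[CH:5]=[O:6])[Si](C)(C)C` is an open-chain aldehyde with C5 as its carbonyl carbon and O6 as its oxygen. The drawn stereocentre at C1 is gone there, and C1 is a doubly bonded carbon.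

Only the level of the energy changes: the geometries are those of B3LYP-D3(BJ)/def2-SVP; reaction energies are differences between the reactant and the product, each at its lowest located minimum; the comparison is of electronic energies in the gas phase. The reaction energy of this step is -25.1 kcal/mol at B3LYP-D3(BJ)/def2-SVP, -25.2 kcal/mol at B3LYP-D3(BJ)/def2-TZVP; the shift is -0.1 kcal/mol. Among the 319 steps counted for this class, shifts run from -1.8 kcal/mol to -0.1 kcal/mol in eight cases of ten, with a median of -0.9 kcal/mol; this step, one of those counted, lies at the upper end of that span. On a further step of the class, the reaction energy at B3LYP-D3(BJ)/def2-TZVP is estimated as the one at B3LYP-D3(BJ)/def2-SVP less 0.9 kcal/mol, give or take 0.9 kcal/mol, that span's farthest reach from its median; what the margin covers is the shift's spread among the counted steps, not the error of either level. Applied to this step, the rule turns -25.1 kcal/mol into -26.0 kcal/mol (less 0.9 kcal/mol); at B3LYP-D3(BJ)/def2-TZVP the calculation gives -25.2 kcal/mol; 0.8 kcal/mol apart, inside the margin.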